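All the forecaster had was a drawing, the list of bonds that change, the level and the medium; it had no number of the calculation and no computed structure. The drawing is this: `Fc1ccc([C:4]#[N+:3][O-:7])cc1.CS[C:5]#[CH:6]>>CS[c:5]1[c:4](-c2ccc(F)cc2)[n:3][o:7][cH:6]1`.

The step drawn here, read from left to right, is a 1,3-dipolar cycloaddition of a nitrile oxide to an alkyne.

Partner A is `[O-:7][N+:3]#[C:4]c1ccc(F)cc1`, which bears N3, C4 and O7, and partner B is `[CH:6]#[C:5]SC`, which bears C5 and C6.

Read off the drawing, C4 carries the fluorophenyl ring and is bonded to N3, and N3 is bonded to O7, with a formal positive charge on N3 and a formal negative charge on O7. In partner B the methylthio group stands on C5, and C6 bears the hydrogen. Two bonds form, C4-C5 and O7-C6, and the product holds a ring of five atoms: N3, C4, C5, C6 and O7.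

What would the structures alone say about the saddle point? The forecaster reasoned that C4 would be the more reactive end of partner A. It expected the sulfur lone pair to polarise the triple bond and, mistakenly, to leave C5 as the site that best accepts C4; that lone pair makes C6 the nucleophilic carbon, the better polarity match for the electrophilic C4. The forecaster also mistook the oxygen end, normally counted the harder one, for the softer, and thought it should trail the carbon end. So the forecaster expected C4-C5 to be clearly the shorter of the two forming bonds at the transition state. It reasoned that the step would be exothermic, and it pictured a saddle point closer to the separated partners than to the product. From there it expected long forming bonds and an early transition state.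

And the height of the climb? The forecaster reasoned that free energy would add an entropic penalty to the bond-making step. It expected the fluorine on the ring to perturb the barrier only weakly, and it thought the methylthio group would speed the step somewhat.

Where do the atoms stand at the saddle point? The calculation locates it with a single imaginary frequency of 422i cm-1. C4-C5 makes up 62% of the stretching of the two forming bonds in the imaginary mode, and O7-C6 makes up 38% of the stretching of the two forming bonds in the imaginary mode.

The product end of the path is the yardstick for the lengths: there the optimised structure has a C4-C5 distance of 1.45 Å at the product end of the path and an O7-C6 distance of 1.35 Å. For the carbon-carbon bond the saddle point has a C4-C5 distance of 2.29 Å at the transition state. The forecast of 2.20 Å for C4-C5 came out 0.09 Å too short, which counts as a hit. For the carbon-oxygen bond the same point has an O7-C6 distance of 2.22 Å. The forecast of 2.50 Å for O7-C6 came out 0.28 Å too long. The guess that C4-C5 would be clearly the shorter of the two forming bonds did not hold: it is the longer.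

The next question needs a scale. Charges are IAO charges and bond orders are Wiberg bond orders in the IAO basis, at B3LYP-D3(BJ)/def2-SVP.

How far have the bonds come at the saddle point? The two forming bonds show a bond order of 0.24 for C4-C5 at the transition state and a bond order of 0.23 for O7-C6. The bonds already present in the partners show a bond order of 1.41 for N3-O7, a bond order of 2.10 for C4-N3 and a bond order of 2.52 for C5-C6. Along the path the bonds change in one stage. On average the two forming bonds stand at 20% of their change in bond order at the transition state. At the transition state, O7-C6 and C4-C5 are about equally far along. The blind forecast that the transition state would be early holds: the transition state is early.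

What of the frontier orbitals of the two partners? Partner A has the HOMO of partner A at -6.5 eV at B3LYP-D3(BJ)/def2-SVP and the LUMO of partner A at -1.6 eV at B3LYP-D3(BJ)/def2-SVP. Partner B has the HOMO of partner B at -6.2 eV at B3LYP-D3(BJ)/def2-SVP and the LUMO of partner B at -0.1 eV at B3LYP-D3(BJ)/def2-SVP. The gap from the HOMO of partner A to the LUMO of partner B at B3LYP-D3(BJ)/def2-SVP, 6.4 eV, is larger than the gap from the HOMO of partner B to the LUMO of partner A at B3LYP-D3(BJ)/def2-SVP, 4.6 eV.

That leaves the energy of the step. Energies are given in free energy (harmonic, 1 M) at ωB97X-D/def2-TZVP//B3LYP-D3(BJ)/def2-SVP in the gas phase and a barrier is counted from the complex of the two partners, unless something else is named. The step as drawn comes with a reaction energy of -65.0 kcal/mol at ωB97X-D/def2-TZVP//B3LYP-D3(BJ)/def2-SVP in the gas phase, in free energy (harmonic, 1 M), between the minima at the two ends of the path. The climb to the saddle point comes out as a 23.4 kcal/mol barrier at ωB97X-D/def2-TZVP//B3LYP-D3(BJ)/def2-SVP in the gas phase, in free energy (harmonic, 1 M), above the complex of the two partners. The blind forecast of 19.0 kcal/mol for the barrier in free energy (harmonic, 1 M) above the complex of the two partners at ωB97X-D/def2-TZVP//B3LYP-D3(BJ)/def2-SVP in the gas phase came out 4.4 kcal/mol too low.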